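`[BH3-:5][NH3+:8].FC(F)(F)c1ccc([C:6](C(F)(F)F)=[O:7])cc1>>[BH2:5][NH2:8].FC(F)(F)c1ccc([C@@H:6](C(F)(F)F)[OH:7])cc1`

`[BH3-:5][NH3+:8].COc1cccc([C:6](C(F)(F)F)=[O:7])c1>>[BH2:5][NH2:8].COc1cccc([C@@H:6](C(F)(F)F)[OH:7])c1`

Taken from left to right as drawn, the one reaction is a transfer of two hydrogens from an amine borane to a carbonyl group and so is the other.

Same in both reactions: the amine borane on the left-hand side, with H8 on N8 and H5 on B5, and a ketone whose carbonyl group is C6 and O7, with a trifluoromethyl group on C6. That trifluoromethyl group stands in both members and is not the group that varies. On the right-hand side of both stand the boron-nitrogen molecule, B5 joined to N8 with two hydrogens on each, and an alcohol that has the former H5 on C6 and the former H8 on O7. The right-hand side has H8-O7 and H5-C6, bonds the left-hand side lacks; H8-N8 and B5-H5 are lost. C6-O7 drops to a single bond. The formal charges drawn on B5 and N8 in the amine borane are gone on the right-hand side.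

What differs is the aryl ring on C6. In the 4-(trifluoromethyl)phenyl member it is a phenyl ring with a trifluoromethyl group para to the ring carbon joined to C6; in the 3-methoxyphenyl member it is a phenyl ring with a methoxy group meta to that carbon. On each side of each reaction the ring sits directly on C6, an atom whose bonds change, and its own substituent stands further off, across the ring.

Either member's reaction energy is a difference between the separate, relaxed molecules of the two sides: right-hand side less left-hand side; structures are not part of the comparison: reactants and products are those optimised at B3LYP-D3(BJ)/def2-SVP for both levels; the reaction energies compared are electronic ones, for the gas phase; two reaction energies within 1.0 kcal/mol of each other are too close to call; otherwise the more negative one is named as the lower.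

The 4-(trifluoromethyl)phenyl member's reaction energy at B3LYP/def2-SVP amounts to -24.6 kcal/mol, the 3-methoxyphenyl member's to -22.8 kcal/mol: the 4-(trifluoromethyl)phenyl member is lower in reaction energy by 1.8 kcal/mol.

At B3LYP-D3(BJ)/def2-SVP the 4-(trifluoromethyl)phenyl member shows a reaction energy of -24.9 kcal/mol, the 3-methoxyphenyl member one of -23.2 kcal/mol; the 4-(trifluoromethyl)phenyl member's reaction energy is the lower of the two, by 1.7 kcal/mol.

The difference, the 3-methoxyphenyl member's reaction energy less the 4-(trifluoromethyl)phenyl member's, is itself a reaction energy: that of a formal exchange, the 3-methoxyphenyl member's reaction run forwards and the 4-(trifluoromethyl)phenyl member's run backwards.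

Between B3LYP/def2-SVP and B3LYP-D3(BJ)/def2-SVP the shifts in reaction energy are -0.3 kcal/mol for the 4-(trifluoromethyl)phenyl member, -0.4 kcal/mol for the 3-methoxyphenyl member; the difference reads +1.8 kcal/mol at B3LYP/def2-SVP and +1.7 kcal/mol at B3LYP-D3(BJ)/def2-SVP and so changes by 0.1 kcal/mol.

For this class the count runs over 271 pairs, which draw on 249 reactions: the median sizes are 0.5 kcal/mol for the shift of a reaction energy and 0.3 kcal/mol for the change of a difference; in eight pairs out of ten the change stays at 0.6 kcal/mol or less; ranking is possible at B3LYP/def2-SVP for 202 pairs: at B3LYP-D3(BJ)/def2-SVP the ranking comes out the same in 187, opposite in none, too close to call in 15; this pair was itself counted.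

For a pair of the class that was not counted, estimate the difference at B3LYP-D3(BJ)/def2-SVP by the one at B3LYP/def2-SVP; eight times out of ten the two lie within 0.6 kcal/mol; in 187 of the 202 ranked pairs the lower member stays the same; single reaction energies are shifted more, but less than twice as much: 0.5 kcal/mol against 0.3 kcal/mol in the median; agreement between the two settings is counted; the accuracy of either level is a separate matter.

The rule, applied to this pair, misses by 0.1 kcal/mol, within the 0.6 kcal/mol allowed; the ranking is the same both times: the 4-(trifluoromethyl)phenyl member lies lower at B3LYP/def2-SVP and at B3LYP-D3(BJ)/def2-SVP.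

How often such an estimate holds was counted on some computed cases of the class; for further cases it may hold less often.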